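Bonds to track in `C[Se:2]c1ccco1.C1CC1[C:7](=[O:6])[O:9][OH:5]>>C[Se@@:2](c1ccco1)=[O:5].C1CC1[C:7]([OH:6])=[O:9]`: Se2-O5 and H5-O6 form, O5-H5 and O5-O9 break. The step drawn here, read from left to right, is an oxidation of a selenide to the selenoxide by a peracid. Read it atom by atom: O5 leaves the peroxide link and ends on Se2, and H5 leaves O5 and ends on O6. As drawn, C7-O6 drops to a single bond and O9-C7 rises to a double bond, and O9 stays on C7. The peracid carries a three-membered carbon ring; the selenium partner carries a methyl group and a five-membered ring holding one oxygen. Neither ring takes part in the drawn bond changes.

One saddle point lies between these two ends, and I want to pin down what "the barrier" means for it. How high is it? What happens to that number when the kind of energy is swapped, one kind at a time? What do other levels give on the same geometries? And what does a continuum solvent do to it?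

Ground rule for everything below: unless the sentence names something else, read every energy as electronic energy at ωB97M-V/def2-TZVP on geometries from B3LYP-D3(BJ)/def2-SVP in the gas phase and every barrier as measured from the complex of the two partners. The reference number for this step is a barrier of 22.7 kcal/mol at ωB97M-V/def2-TZVP//B3LYP-D3(BJ)/def2-SVP in the gas phase, in electronic energy, above the complex of the two partners.

Now the kinds of energy, one at a time. Zero-point energy comes in next, giving a barrier of 21.7 kcal/mol at ωB97M-V/def2-TZVP//B3LYP-D3(BJ)/def2-SVP in the gas phase, in electronic energy with zero-point energy, above the complex of the two partners. Enthalpy brings a barrier of 21.3 kcal/mol at ωB97M-V/def2-TZVP//B3LYP-D3(BJ)/def2-SVP in the gas phase, in enthalpy, above the complex of the two partners. Free energy in its harmonic form brings a barrier of 21.4 kcal/mol at ωB97M-V/def2-TZVP//B3LYP-D3(BJ)/def2-SVP in the gas phase, in free energy (harmonic, 1 atm), above the complex of the two partners. Handling the low modes after Grimme gives a barrier of 21.6 kcal/mol at ωB97M-V/def2-TZVP//B3LYP-D3(BJ)/def2-SVP in the gas phase, in free energy (low modes after Grimme, 1 atm), above the complex of the two partners. The standard state of a free energy for a dissolved species is the reference concentration at which that species is counted, and every free energy quoted is tied to that reference. On the molar standard state, the harmonic form shows a barrier of 21.4 kcal/mol at ωB97M-V/def2-TZVP//B3LYP-D3(BJ)/def2-SVP in the gas phase, in free energy (harmonic, 1 M), above the complex of the two partners. The low-mode form on that standard state shows a barrier of 21.6 kcal/mol at ωB97M-V/def2-TZVP//B3LYP-D3(BJ)/def2-SVP in the gas phase, in free energy (low modes after Grimme, 1 M), above the complex of the two partners.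

Next, keep the geometries and swap the level: the barrier in electronic energy above the complex of the two partners in the gas phase, always with the saddle point and the minima on both sides as optimised at B3LYP-D3(BJ)/def2-SVP, comes to 14.5 kcal/mol at B3LYP-D3(BJ)/def2-SVP, 13.6 kcal/mol at B3LYP-D3(BJ)/6-31G(d), 25.0 kcal/mol at M06-2X/def2-TZVP and 22.7 kcal/mol at ωB97M-V/def2-TZVP. Set against B3LYP-D3(BJ)/def2-SVP, B3LYP-D3(BJ)/6-31G(d)//B3LYP-D3(BJ)/def2-SVP moves the barrier, counted from the complex of the two partners, by 0.9 kcal/mol: the two values count as about the same; both barriers are in electronic energy in the gas phase. Set against B3LYP-D3(BJ)/def2-SVP, M06-2X/def2-TZVP//B3LYP-D3(BJ)/def2-SVP raises the barrier, counted from the complex of the two partners, by 10.5 kcal/mol; both barriers are in electronic energy in the gas phase.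

Solvent comes last, with two continuum models for each of two solvents. At B3LYP-D3(BJ)/def2-SVP, in electronic energy, a conductor-like polarizable continuum model of acetonitrile in place of the gas phase lowers the barrier, counted from the complex of the two partners, by 4.0 kcal/mol. Swapping the model for that solvent, at B3LYP-D3(BJ)/def2-SVP, in electronic energy, the SMD (solvation model based on density) continuum model of acetonitrile in place of the gas phase lowers the barrier, counted from the complex of the two partners, by 3.2 kcal/mol. In the second solvent, at B3LYP-D3(BJ)/def2-SVP, in electronic energy, a conductor-like polarizable continuum model of toluene in place of the gas phase lowers the barrier, counted from the complex of the two partners, by 2.1 kcal/mol. And with its other model, at B3LYP-D3(BJ)/def2-SVP, in electronic energy, the SMD (solvation model based on density) continuum model of toluene in place of the gas phase lowers the barrier, counted from the complex of the two partners, by 1.5 kcal/mol.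

Now where the step leads. The path ends with a -32.3 kcal/mol reaction energy at B3LYP-D3(BJ)/def2-SVP in the gas phase, in electronic energy, between the minima at the two ends of the path. The step also has a -34.9 kcal/mol reaction energy at ωB97M-V/def2-TZVP//B3LYP-D3(BJ)/def2-SVP in the gas phase, in electronic energy, between the minima at the two ends of the path.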